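Start with what the forecaster could see, and what it could not. It had the two drawn structures, the list of bonds that change, the level and the medium. It had no length, no bond order and no energy from the calculation.

Look at the structures yourself. The reactant is `O=C1CCC(O)=C1O`, and with labels it reads `O[C:7]1=[C:2](O)C[CH2:3][C:1]1=[O:9]`. You have a ring of five carbons in which C1 carries the carbonyl oxygen O9. C7 and C2 share a double bond and each bears a hydroxyl group. C3 is a methylene carbon attached to C1. The product is `[O:9]=[C:1]=[C:7](O)[C:2]1(O)C[CH2:3]1`. What has to happen? C3-C1 breaks and C3-C2 forms. The ring of five carbons becomes a ring of three carbons, and C1 is left joined only to C7 and O9. In the drawing C7-C1 rises to a double bond, and C7-C2 drops to a single bond.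

How did the forecaster argue from there? The forecaster pictured the methylene carbon sliding across from one neighbour to the other in one motion. It reasoned that the reactant gives up a conjugated unit fed by two hydroxyl groups. It reasoned that the product takes on a small ring and a cumulated unit in exchange. The step should therefore cost energy, in the forecaster's view, and the saddle point should then lie toward the product side. The forecaster thought that the hydroxyl group on C2 would help C2 accept the migrating carbon, and it thought (probably mistakenly, since a hydroxyl group on a ketene usually destabilises it) that the hydroxyl group on C7 would steady the emerging cumulated unit. Even so, the forecaster expected a high barrier, of the kind that it would assign to a thermal alkyl shift lacking a special driving force. For the geometry the forecaster expected a breaking bond already stretched and a forming bond close to its final length.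

Now the calculation, beginning with the geometry. The reacting atoms form a ring of four atoms at the saddle point, and the path has a single stage. What about the new bond? The optimised saddle point has C3-C2 measuring 1.89 Å at the transition state, and the same bond ends as C3-C2 measuring 1.51 Å at the product end of the path. The blind forecast of 1.85 Å for C3-C2 at the transition state came out 0.04 Å too short, which counts as a hit. Turn to the bond that is given up. It starts as C3-C1 measuring 1.53 Å at the reactant end of the path, and the saddle point shows C3-C1 measuring 2.20 Å at the transition state. On this second distance, the forecast of 2.15 Å for C3-C1 came out 0.05 Å too short, which counts as a hit.

How far have the two bonds come? A word on definitions: charges are IAO charges and bond orders are Wiberg bond orders in the IAO basis, at B3LYP-D3(BJ)/def2-SVP. By that count C3-C2 has made 50% of its change in bond order at the transition state, and C3-C1 has made 68% of its change in bond order. For the pair, the two forming and breaking bonds have made 59% of their change in bond order on average. As to where the saddle point lies on the path, the blind forecast that the transition state would be late does not hold: the saddle point is central.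

That leaves the energies, and you need the convention for them: the level is ωB97M-V/def2-TZVP//B3LYP-D3(BJ)/def2-SVP in the gas phase and the energies are given in electronic energy, unless something else is named; a barrier is counted from the minimum at the reactant end of the path. Between the ends of the path the calculation finds a reaction energy in electronic energy between the minima at the two ends of the path at ωB97M-V/def2-TZVP//B3LYP-D3(BJ)/def2-SVP in the gas phase that comes to 53.1 kcal/mol. And how high is the climb? The computed answer is a barrier in electronic energy above the minimum at the reactant end of the path at ωB97M-V/def2-TZVP//B3LYP-D3(BJ)/def2-SVP in the gas phase that comes to 83.5 kcal/mol. For the height, the blind forecast of 58.0 kcal/mol for the barrier in electronic energy above the minimum at the reactant end of the path at ωB97M-V/def2-TZVP//B3LYP-D3(BJ)/def2-SVP in the gas phase came out 25.5 kcal/mol too low.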